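Study notes. Two drawings to hold side by side: `O=[C:8]1CN2C[CH2:3][C@H:11]21>>O=[CH:8]CN1C[CH:3]=[CH:11]1`, the first reaction, and `N[c:4]1[cH:2][c:6](N)[nH][c:7]1N>>N[C:4]1=[CH:2][C@:6]2(N)N[C@:7]12N`, the second reaction. Between the bicyclic ketone that opens to an aldehyde and the triaminopyrrole that closes to a bicycle, which has the higher barrier in electronic energy, and how much lies between the two in free energy?

Start with the first reaction and go atom by atom. The reactant is `O=[C:8]1CN2C[CH2:3][C@H:11]21`: two four-membered rings that share the bond between the nitrogen and C11. One ring holds the nitrogen, a methylene, the carbonyl carbon C8 and C11. The other holds the nitrogen, a further methylene, C3 and C11. The nitrogen has three carbon neighbours and carries no hydrogen. The oxygen sits on C8 as a ketone, and the carbon neighbours of C8 are C11 and a methylene. The hydrogens all sit on carbon: on the two methylenes, on C3, H3 among them, and on C11.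

Now the changes. C8-C11 breaks, and the ketone ring opens. C3-H3 breaks. C8-H3 forms, and H3 ends on the carbonyl carbon. C3-C11 rises to a double bond.

The product is `O=[CH:8]CN1C[CH:3]=[CH:11]1`. There is an aldehyde where the ketone was: C8 carries the oxygen, the former H3 and the methylene, and that methylene hangs on the ring nitrogen. The surviving ring still has four atoms, the nitrogen, a methylene, C3 and C11, and it now holds a carbon-carbon double bond with C11 bonded to the nitrogen. Follow the two alkene carbons through: C3 starts as a methylene and ends with a single hydrogen, while C11 keeps its hydrogen and its nitrogen.

Turn to the second reaction. The reactant is `N[c:4]1[cH:2][c:6](N)[nH][c:7]1N`, a pyrrole: a five-membered ring of a nitrogen bearing a hydrogen and the carbons C6, C2, C4 and C7, in that order round the ring. Amino groups stand on C4, C6 and C7, and C2 carries a hydrogen. C6 and C7 are the two carbons beside the ring nitrogen. The hydrogens sit on the three amino groups, on the ring nitrogen and on C2.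

The changes here are all between ring carbons. C7-C6 forms, joining the two neighbours of the ring nitrogen. C7-C4 drops to a single bond. C6-C2 drops to a single bond. C4-C2 rises to a double bond. None of these bonds involves a hydrogen, and every amino group stays on its carbon.

The product is `N[C:4]1=[CH:2][C@:6]2(N)N[C@:7]12N`. Two rings share the new bond: a three-membered ring of C6, C7 and the nitrogen, and a four-membered ring of C6, C2, C4 and C7. C6 and C7 each end with four single bonds: to each other, to the ring nitrogen, to an amino nitrogen, and to C2 or C4.

Side by side, the ketone starts with two rings and ends with one; the pyrrole starts with one and ends with two. A carbon-carbon bond breaks in the ketone, and one forms in the pyrrole. Each product has a four-membered ring that holds a carbon-carbon double bond. The drawings differ in plenty besides: a carbonyl group in one, three amino groups in the other.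

Looking at the atoms at the changing bonds, in the first reaction a hydrogen is among the atoms whose bonds form or break, in the second reaction none is; both start from one molecule and end as one; the two are paired because their electronic barriers lie within 5.0 kcal/mol, their heavy atoms within three, they share no molecule and are not of one class.

The level is ωB97M-V/def2-TZVP on geometries from B3LYP-D3(BJ)/def2-SVP in the gas phase throughout; each barrier is counted from the minimum at the reactant end of the path. Temperature 298.15 K; zero-point and thermal terms from a frequency calculation at B3LYP-D3(BJ)/def2-SVP.

For the first reaction, in kcal/mol: 80.8 in electronic energy, 77.2 with zero-point energy, 76.9 as an enthalpy, 77.8 as a free energy (harmonic, 1 atm), 77.6 as a free energy (low modes after Grimme, 1 M). The barrier of the second reaction, kind by kind, in kcal/mol: 78.4 (electronic energy), 76.3 (with zero-point energy), 76.0 (enthalpy), 76.7 (free energy, harmonic, 1 atm), 76.8 (free energy, low modes after Grimme, 1 M).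

Moving the standard state from 1 atm to 1 M leaves both free-energy barriers as they are: in each reaction one species goes in and one saddle point comes out. Apart from the standard state, the last step moves the first reaction's barrier by -0.2 and the second's by +0.1 kcal/mol: the low modes' treatment after Grimme.

The first reaction's barrier is the higher by 2.4 kcal/mol in electronic energy; in free energy (low modes after Grimme, 1 M) no more than 1.0 kcal/mol lies between the two. Zero-point energy changes the first reaction's barrier less the second's by -1.5, the step to enthalpy by 0.0, the step to free energy by +0.2 and the last step by -0.3 kcal/mol: -1.6 kcal/mol in all, from +2.4 kcal/mol in electronic energy to +0.8 kcal/mol in free energy (low modes after Grimme, 1 M); a plus raises the first reaction's barrier against the second's. The largest of the four parts is that of zero-point energy; in 74 of every 100 pairs of this kind (a hydrogen at the changing bonds in one reaction alone; both from one molecule to one) chosen as this one is, computed alike, in which one step leads at all, the same step leads. With zero-point energy the first reaction's barrier changes by -3.6 and the second reaction's by -2.1 kcal/mol: the lower step is the first reaction's.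

C3-H3 sits on the ring methylene C3, directly beside C11, in the ring that survives the opening. Before anything changes the first reaction has seven bonds to hydrogen as drawn, the second eight. The first reaction has seven modes above 2,500 cm-1 in the reactant and six at the saddle point; the second has eight and eight; in both the first count equals the number of bonds to hydrogen atoms; the first reaction has one such mode fewer at its saddle point and one bond to hydrogen that breaks, C3-H3; the second reaction has none fewer and none that breaks. The modes above 2,500 cm-1 move the first reaction's barrier by -4.1 and the second's by -0.3 kcal/mol: the first reaction's part is the lower; all other modes together move the first's by +0.5 and the second's by -1.8 kcal/mol. In this pair, as in 79 of 100 of its kind, the lower zero-point step is that of the reaction with a hydrogen among the atoms whose bonds form or break; here every pair of the kind is counted, whichever step leads, and only the two zero-point steps are compared. Stretches of bonds to hydrogen make up the modes above 2,500 cm-1; the first reaction's saddle point has one such stretch fewer than the reactant, that of the bond to hydrogen that breaks, and that stretch's zero-point energy comes off the barrier; the modes above 2,500 cm-1 put 3.8 kcal/mol between the two zero-point steps, and all other modes together close 2.3 kcal/mol of that gap again.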